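A: Given `C(C)[C@H]1C(=C(c2cc(Cl)ccc2)N(C(C)=C1C(OCC)=O)[C:4]([O:5][C:7](C)(C)[CH3:1])=[O:8])C(=O)OCC>>[OH:8][C:4](=[O:5])N1C(C)=C([C@H](C(=C1c1cccc(c1)Cl)C(=O)OCC)CC)C(OCC)=O.[C:7](C)(=[CH2:1])C`, the forecaster reasoned that O8 would pull H1 from C1 as the O5-C7 bond broke. As drawn, the step is a loss of isobutene from a tert-butyl carbamate.

B: What is drawn around those atoms?

A: C4 carries O8 as the carbonyl oxygen and O5 as the single-bonded oxygen. O5 joins C7, and C7 bears C1 and two further methyl groups. The carbamate nitrogen belongs to a six-membered ring. O8-H1 forms, while O5-C7 and C1-H1 break.

B: What did the forecaster picture at the transition state?

A: The forecaster expected O5-C7 to stretch well ahead of the hydrogen transfer. It pictured a tight ion pair of a tert-butyl cation-like fragment and a carbamate-like anion. The forecaster argued that the three alkyl groups on C7 would stabilise the positive charge.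

B: Would the ring nitrogen change that estimate?

A: The forecaster reasoned that its lone pair would donate less into C4 than in an ordinary carbamate. That should make the departing unit a somewhat better leaving group. It should also make O8 slightly less basic toward H1. The forecaster concluded that the net effect would be a slight lowering of the barrier.

B: And the gas phase?

A: The forecaster reasoned that nothing would stabilise the charge separation there. It also thought that the cyclic transition state would freeze few motions. The free energy barrier should then sit close to the enthalpy barrier or slightly below it.

B: Where would H1 be?

A: The forecaster expected O8 and C1 to share H1 almost equally at the saddle point. It reasoned that the cationic fragment would make C1-H1 acidic and that the proton would be far into its transfer.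

B: What stands behind the numbers?

A: The origin of the coordinates and energies is a neural network potential, OrbMol v2. The potential approximates ωB97M-V in def2-TZVPD. The electronic energies were corrected by a small network trained on related steps at the potential's target DFT level. Gas-phase free energy (low modes after Grimme, 298 K, 1 atm) is meant, measured from the minimum on the reactant side.

B: How high is the step?

A: The calculation returns a 34.6 kcal/mol barrier. The blind guess of 35.0 kcal/mol for the barrier ended up 0.4 kcal/mol too high. The path was followed from a single starting conformer.

B: And the reaction energy?

A: The step comes with a 10.1 kcal/mol reaction energy from one end of the path to the other, where the products remain together as one complex.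

B: Now the breaking O5-C7 bond.

A: The reactant shows O5-C7 at 1.47 Å at the path's start. The saddle point shows O5-C7 measuring 2.24 Å. GFN2-xTB yielded the bond orders, of Wiberg's kind. Around C7 the saddle point has a bond order of 0.16 for O5-C7 at the saddle and a bond order of 1.38 for C7-C1. Around C4 it has a bond order of 1.48 for C4-O5 and a bond order of 1.37 for C4-O8.

B: What about the forming O8-H1 bond?

A: The product carries O8-H1 measuring 0.98 Å at the path's end. The saddle point carries a bond order of 0.28 for O8-H1 at the transition state and an O8-H1 distance of 1.41 Å in the transition state. The guess of 1.32 Å for O8-H1 proved 0.09 Å too short.

B: And C1-H1?

A: The reactant shows a C1-H1 length of 1.09 Å at the reactant end of the path. The saddle point shows a bond order of 0.54 for C1-H1 at the saddle point and a C1-H1 distance of 1.25 Å at the transition state. The guess of 1.30 Å for C1-H1 lay 0.05 Å too long. By both distance and bond order, H1 stays more on C1 than the guess of almost equal sharing had it. The thermal terms were taken from the potential without the correction.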